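How high is the barrier for this step? Start with the drawing: `[Cu:3]<-1([B:2]2OC(C)(C(C)(O2)C)C)(<-[CH:5](C[C@@H]2[C@@H](COC2=O)NCc2ccccc2)=[CH2:1]1)<-[P:4](C(C)C)(C(C)C)C(C)C>>[Cu:3]([C@H:5](C[C@H]1C(=O)OC[C@H]1NCc1ccccc1)[CH2:1][B:2]1OC(C)(C)C(C)(O1)C)<-[P:4](C(C)C)(C(C)C)C(C)C`. What happens here is the shift of a boryl group from copper to the end carbon of a bound alkene. Cu3 carries a pinacol boryl group through B2 and holds the alkene C5-C1 side-on. C1 is the bare end of that alkene, and C5 carries the chain that ends in a lactone ring with a benzylamino group on it. As drawn, C1-B2 forms, and Cu3-B2 and Cu3-C1 break. The ligands of Cu3 at the start include triisopropylphosphine. The neural network potential OrbMol v2 gave the structures and energies; OrbMol v2 aims to copy ωB97M-V/def2-TZVPD, and a small network trained at this level on like steps corrected geometries and energies alike. All three points were treated as singlets. The direction of addition was fixed by the drawing and not chosen by the calculation, and the direction with Cu3 on C1 is not told here. No other reactive group of the molecule was tried.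

The forecaster was given the structures, the type of step, the method and a remark on the start, but no number. The forecaster reasoned that the boryl group, a strong donor with an empty orbital on boron, was well suited to migrate, and it judged that the terminal, unactivated alkene held to copper mainly through its unhindered end, beside the boron. From this it concluded that C1 would take the boron while the substituted C5 stayed on copper as a secondary alkyl. It treated the phosphine as a bulky, good donor, weaker than a carbene, and as a spectator that let the angle at copper open while the ring-like arrangement formed. At the transition state it pictured the filled copper-boron bond pushing density into the empty alkene orbital while C1 attacked the empty boron orbital, and it expected the chain on C5 to add crowding and donate a little, leaving this alkene less reactive than ethylene and the barrier moderate. It reasoned that the step ran clearly downhill, as a strong carbon-boron bond and a copper-carbon bond replaced a weak pi bond and a copper-boron bond and copper returned to a near-linear geometry, though it allowed that strain at the secondary alkyl trimmed the gain. It also expected an early saddle point, as suits an exothermic step, with Cu3-B2 stretching only modestly.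

The measure is gas-phase electronic energy, from the starting form. The calculation returns an activation barrier of 13.6 kcal/mol. One starting conformer underlies the barrier. For the barrier the guess was 13.0 kcal/mol, 0.6 kcal/mol too low. The end lies 18.3 kcal/mol below the start, and the profile carries a return barrier of 31.9 kcal/mol. The guess for the end minus the start, -20.0 kcal/mol, was 1.7 kcal/mol too low. On to the lengths around the metal, starting with the tie between copper and the boryl group. Cu3-B2 moves from 2.04 Å in the reactant form to 2.09 Å at the transition state. For Cu3-B2 at the saddle point the forecast came to 2.14 Å, 0.05 Å too long. Cu3-C1 runs from 2.05 Å in the reactant form to 2.01 Å at the saddle and to 2.94 Å in the product form. Then the alkene carbons. In the product form C1-B2 reads 1.56 Å. The saddle-point length of C1-B2 is left out, as the method fixes it less well. C5-C1 runs from 1.38 Å through 1.49 Å at the saddle point to 1.55 Å. The end drawing keeps Cu3 on C5 and the phosphine on copper. Cu3-C5 passes from 2.10 Å through 1.98 Å in the transition state to 1.95 Å. Cu3-P4 runs from 2.26 Å through 2.17 Å at the transition state to 2.22 Å.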